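Bonds to make in `CO/[CH:9]=[CH:7]/COC/[CH:6]=[CH:2]/[CH:8]=[CH:4]/F>>CO[C@H:9]1[C@@H:7]2COC[C@@H:6]2[CH:2]=[CH:8][C@@H:4]1F`: C6-C7 and C4-C9. Nothing is drawn as breaking outright. C6-C2, C8-C4 and C7-C9 each drop to a single bond, and C2-C8 rises to a double bond.

As drawn, from left to right, this step is an intramolecular Diels-Alder reaction.

Reading the open chain: C9 carries the methoxy group and C4 carries the fluorine. C7 and C6 are linked by a tether of methylene, oxygen, methylene, and C2 and C8 stand between C6 and C4. So the product has a six-membered carbon ring, C9, C7, C6, C2, C8, C4, and a five-membered ring holding the oxygen, the two sharing C6-C7.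

The saddle point has a cis ring fusion. It and the minima on both sides were optimised at B3LYP-D3(BJ)/def2-SVP, and the other two levels are single points on those geometries. Questions for later me: how high is the barrier at each level, what reaction energy comes with it, and how far apart do the levels put the barrier?

Convention for these notes: the level is B3LYP-D3(BJ)/def2-SVP in the gas phase, the energies are given in electronic energy and a barrier is counted from the reactant at its lowest located minimum, unless something else is named. Crossing to the product costs a 26.3 kcal/mol barrier at B3LYP-D3(BJ)/def2-SVP in the gas phase, in electronic energy, above the reactant at its lowest located minimum. The second level, on the same structures, gives a 24.7 kcal/mol barrier at PBE0-D3(BJ)/def2-SVP//B3LYP-D3(BJ)/def2-SVP in the gas phase, in electronic energy, above the reactant at its lowest located minimum. At the third level the step has a 32.0 kcal/mol barrier at ωB97X-D/6-311+G(d,p)//B3LYP-D3(BJ)/def2-SVP in the gas phase, in electronic energy, above the reactant at its lowest located minimum.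

Now the other end of the path, with the two new bonds closed. The geometry's own level has a reaction energy of -33.1 kcal/mol at B3LYP-D3(BJ)/def2-SVP in the gas phase, in electronic energy, between the reactant and the product, each at its lowest located minimum. The second level comes to a reaction energy of -41.9 kcal/mol at PBE0-D3(BJ)/def2-SVP//B3LYP-D3(BJ)/def2-SVP in the gas phase, in electronic energy, between the reactant and the product, each at its lowest located minimum. The third level puts down a reaction energy of -37.6 kcal/mol at ωB97X-D/6-311+G(d,p)//B3LYP-D3(BJ)/def2-SVP in the gas phase, in electronic energy, between the reactant and the product, each at its lowest located minimum.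

Back to the barrier, level against level, with the geometry's own level as the reference. From B3LYP-D3(BJ)/def2-SVP to PBE0-D3(BJ)/def2-SVP//B3LYP-D3(BJ)/def2-SVP the barrier, counted from the reactant at its lowest located minimum, falls by 1.6 kcal/mol; both barriers are in electronic energy in the gas phase. For the third level, from B3LYP-D3(BJ)/def2-SVP to ωB97X-D/6-311+G(d,p)//B3LYP-D3(BJ)/def2-SVP the barrier, counted from the reactant at its lowest located minimum, rises by 5.7 kcal/mol; both barriers are in electronic energy in the gas phase.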